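`C[C:12]1=[CH:10][CH:7]=[C:3](c2cccnc2)[CH2:13][CH2:11]1.[CH:6]#[CH:9]`

Let us start at the board with the six-membered ring of the reactant. A methyl group sits on C12, a pyridine ring sits on C3, and the two ring methylene carbons stand beside them: C11 next to C12, C13 next to C3. The partner is the bare alkyne, C6 and C9, with no substituent on either carbon. Let us write the whole thing out: `C[C:12]1=[CH:10][CH:7]=[C:3](c2cccnc2)[CH2:13][CH2:11]1.[CH:6]#[CH:9]>>C[c:12]1[cH:10][cH:7][c:3](-c2cccnc2)[cH:13][cH:11]1.[CH2:6]=[CH2:9]`. Reading across, H13-C13 breaks and C11-H11 breaks, while H13-C6 forms and H11-C9 forms. C6-C9 drops to a double bond, and the six-membered ring ends up as a benzene ring.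

As drawn, from left to right, this step is a transfer of two hydrogens from a cyclohexadiene to an alkyne, drawn as one step.

How high is the saddle point of this step? How much of that figure depends on the way we compute it? Does a surrounding solvent model move it? And what lies at the other end of the path?

We need a convention here: energies are given in electronic energy at ωB97M-V/def2-TZVP//B3LYP-D3(BJ)/def2-SVP in the gas phase and a barrier is counted from the complex of the two partners, unless something else is named. For this saddle point the calculation finds a barrier that comes to 36.3 kcal/mol in electronic energy above the complex of the two partners at ωB97M-V/def2-TZVP//B3LYP-D3(BJ)/def2-SVP in the gas phase.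

One saddle point can carry several numbers, all of them correct, so the word barrier needs its label every time. Now we hold the structures still and change the energy method alone. The barrier in electronic energy above the complex of the two partners in the gas phase, always with the saddle point and the minima on both sides as optimised at B3LYP-D3(BJ)/def2-SVP, comes to 26.6 kcal/mol at B3LYP-D3(BJ)/def2-SVP, 36.2 kcal/mol at M06-2X/6-311+G(d,p), 33.9 kcal/mol at ωB97X-D/def2-TZVP and 36.3 kcal/mol at ωB97M-V/def2-TZVP. Let us take the level that built the geometries as our yardstick. With B3LYP-D3(BJ)/def2-SVP as the reference, M06-2X/6-311+G(d,p)//B3LYP-D3(BJ)/def2-SVP gives a barrier, counted from the complex of the two partners, that is 9.6 kcal/mol higher, in electronic energy in the gas phase. On the same footing, with B3LYP-D3(BJ)/def2-SVP as the reference, ωB97X-D/def2-TZVP//B3LYP-D3(BJ)/def2-SVP gives a barrier, counted from the complex of the two partners, that is 7.3 kcal/mol higher, in electronic energy in the gas phase.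

Our last column on the board is the continuum medium. Here, at B3LYP-D3(BJ)/def2-SVP, in electronic energy, a conductor-like polarizable continuum model of acetonitrile in place of the gas phase moves the barrier, counted from the complex of the two partners, by 0.1 kcal/mol: the two values count as about the same. With the second model of that solvent, at B3LYP-D3(BJ)/def2-SVP, in electronic energy, the SMD (solvation model based on density) continuum model of acetonitrile in place of the gas phase moves the barrier, counted from the complex of the two partners, by 0.3 kcal/mol: the two values count as about the same. Switching the solvent, at B3LYP-D3(BJ)/def2-SVP, in electronic energy, a conductor-like polarizable continuum model of toluene in place of the gas phase moves the barrier, counted from the complex of the two partners, by 0.1 kcal/mol: the two values count as about the same. And with its second model, at B3LYP-D3(BJ)/def2-SVP, in electronic energy, the SMD (solvation model based on density) continuum model of toluene in place of the gas phase moves the barrier, counted from the complex of the two partners, by 0.1 kcal/mol: the two values count as about the same.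

Now we walk to the end of the path. The step closes with a reaction energy that comes to -48.2 kcal/mol in electronic energy between the minima at the two ends of the path at ωB97M-V/def2-TZVP//B3LYP-D3(BJ)/def2-SVP in the gas phase. The geometry's own level has a reaction energy that comes to -52.2 kcal/mol in electronic energy between the minima at the two ends of the path at B3LYP-D3(BJ)/def2-SVP in the gas phase.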